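Which bonds have to be made and which broken? You read them off the drawing: `O=C1CC/[N+:2](=[CH:9]/C2CC2)[N-:4]1.C[N:7]=[CH2:6]>>C[N:7]1[C@@H:9](C2CC2)[N:2]2CCC(=O)[N:4]2[CH2:6]1`. C9-N7 forms and N4-C6 forms. Look for a bond that breaks outright and you find none. C9-N2 drops to a single bond, and N7-C6 drops to a single bond.

The step drawn here, read from left to right, is a 1,3-dipolar cycloaddition of an azomethine imine to an imine.

Now look at the atoms. In the left-hand molecule, a five-membered ring holds N2 with its positive charge and N4 with its negative charge, and C9 carries a cyclopropane ring. In the imine, N7 carries a methyl group and C6 is the methylene end. The product holds a second five-membered ring, made up of N7, C9, N2, N4 and C6.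

The saddle point of this step is endo, and it and the minima on both sides were optimised at B3LYP-D3(BJ)/def2-SVP. How high is the barrier? And what number does each other level give on those same structures?

The setting, unless another is named: electronic energy, B3LYP-D3(BJ)/def2-SVP, the gas phase, with a barrier measured from the separated molecules.

The geometry's own level gives a barrier of 6.7 kcal/mol in electronic energy above the separated molecules at B3LYP-D3(BJ)/def2-SVP in the gas phase. Now you go through the single points, one functional after another on one basis set, and then a second basis set. The opening single point comes to a barrier of 15.5 kcal/mol in electronic energy above the separated molecules at B3LYP/6-31G(d)//B3LYP-D3(BJ)/def2-SVP in the gas phase. Next stands a barrier of 7.4 kcal/mol in electronic energy above the separated molecules at B3LYP-D3(BJ)/6-31G(d)//B3LYP-D3(BJ)/def2-SVP in the gas phase. The third entry is a barrier of 8.1 kcal/mol in electronic energy above the separated molecules at M06-2X/6-31G(d)//B3LYP-D3(BJ)/def2-SVP in the gas phase. With the second basis set, you arrive at a barrier of 11.1 kcal/mol in electronic energy above the separated molecules at B3LYP-D3(BJ)/def2-TZVP//B3LYP-D3(BJ)/def2-SVP in the gas phase.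

What about the two ends of the step? The geometry's own level has a -30.3 kcal/mol reaction energy in electronic energy between the separate, relaxed molecules of the two sides at B3LYP-D3(BJ)/def2-SVP in the gas phase. In the same order, the single points begin with a -19.3 kcal/mol reaction energy in electronic energy between the separate, relaxed molecules of the two sides at B3LYP/6-31G(d)//B3LYP-D3(BJ)/def2-SVP in the gas phase. Next stands a -27.8 kcal/mol reaction energy in electronic energy between the separate, relaxed molecules of the two sides at B3LYP-D3(BJ)/6-31G(d)//B3LYP-D3(BJ)/def2-SVP in the gas phase. Then comes a -36.4 kcal/mol reaction energy in electronic energy between the separate, relaxed molecules of the two sides at M06-2X/6-31G(d)//B3LYP-D3(BJ)/def2-SVP in the gas phase. The second basis set brings a -21.1 kcal/mol reaction energy in electronic energy between the separate, relaxed molecules of the two sides at B3LYP-D3(BJ)/def2-TZVP//B3LYP-D3(BJ)/def2-SVP in the gas phase.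

So how far does each barrier lie from the starting value? Take the levels in the same order once more.

Going from B3LYP-D3(BJ)/def2-SVP to B3LYP/6-31G(d)//B3LYP-D3(BJ)/def2-SVP, in electronic energy in the gas phase, raises the barrier, counted from the separated molecules, by 8.8 kcal/mol. For the second level, going from B3LYP-D3(BJ)/def2-SVP to B3LYP-D3(BJ)/6-31G(d)//B3LYP-D3(BJ)/def2-SVP, in electronic energy in the gas phase, moves the barrier, counted from the separated molecules, by 0.7 kcal/mol: the two values count as about the same. For the third, going from B3LYP-D3(BJ)/def2-SVP to M06-2X/6-31G(d)//B3LYP-D3(BJ)/def2-SVP, in electronic energy in the gas phase, raises the barrier, counted from the separated molecules, by 1.4 kcal/mol. And for the second basis set, going from B3LYP-D3(BJ)/def2-SVP to B3LYP-D3(BJ)/def2-TZVP//B3LYP-D3(BJ)/def2-SVP, in electronic energy in the gas phase, raises the barrier, counted from the separated molecules, by 4.4 kcal/mol.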